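What has to be made and broken in `CC(=O)/[CH:2]=[CH:5]/[CH:6]=[CH2:7].Fc1cccc([CH:1]=[O:3])c1>>CC(=O)[C@H:2]1[CH:5]=[CH:6][CH2:7][O:3][C@H:1]1c1cccc(F)c1`? C2-C1 and C7-O3 are the new bonds, and they join the two molecules at both ends. C1-O3 drops to a single bond, as do C2-C5 and C6-C7, while C5-C6 rises to a double bond. The carbonyl group on C2 and the ring that carries the fluorine stand outside these changes as drawn.

As drawn, from left to right, this step is a hetero-Diels-Alder reaction of a diene with a heterodienophile.

Before any barrier for this step is quoted, what has to be known? Where the geometries come from, to begin with. The saddle point and the minima on both sides were optimised at B3LYP-D3(BJ)/def2-SVP, and every other level here is a single point on those geometries. The saddle point is endo and s-cis, with the oxygen of the carbonyl group on C2 on the same side of its bond to C2 as the double bond C2-C5, and its reacting atoms form a ring of six atoms. Two questions stay open. How far does the barrier differ from level to level, and how high is it at each?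

What follows is electronic energy at B3LYP-D3(BJ)/def2-SVP in the gas phase, with each barrier counted from the separated molecules, wherever nothing else is named.

The shifts come first. What does going to B3LYP-D3(BJ)/6-31G(d) do? Set against B3LYP-D3(BJ)/def2-SVP, B3LYP-D3(BJ)/6-31G(d)//B3LYP-D3(BJ)/def2-SVP moves the barrier, counted from the separated molecules, by 0.2 kcal/mol: the two values count as about the same; both barriers are in electronic energy in the gas phase. And going to B3LYP-D3(BJ)/def2-TZVP, a different basis set again? Set against B3LYP-D3(BJ)/def2-SVP, B3LYP-D3(BJ)/def2-TZVP//B3LYP-D3(BJ)/def2-SVP raises the barrier, counted from the separated molecules, by 4.0 kcal/mol; both barriers are in electronic energy in the gas phase. The remaining level to test is ωB97X-D/def2-SVP, with another functional on the basis set of the geometries. Set against B3LYP-D3(BJ)/def2-SVP, ωB97X-D/def2-SVP//B3LYP-D3(BJ)/def2-SVP raises the barrier, counted from the separated molecules, by 3.5 kcal/mol; both barriers are in electronic energy in the gas phase.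

A shift leaves the height itself open, and each level has to be asked for its own value. The calculation gives the step a barrier that comes to 18.1 kcal/mol above the separated molecules, in electronic energy at B3LYP-D3(BJ)/def2-SVP in the gas phase. The single points keep the same order of levels, opening with a barrier that comes to 17.9 kcal/mol above the separated molecules, in electronic energy at B3LYP-D3(BJ)/6-31G(d)//B3LYP-D3(BJ)/def2-SVP in the gas phase. Next comes a barrier that comes to 22.1 kcal/mol above the separated molecules, in electronic energy at B3LYP-D3(BJ)/def2-TZVP//B3LYP-D3(BJ)/def2-SVP in the gas phase. The remaining single point brings a barrier that comes to 21.6 kcal/mol above the separated molecules, in electronic energy at ωB97X-D/def2-SVP//B3LYP-D3(BJ)/def2-SVP in the gas phase.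

Now the other end of the path: what does the step release or cost overall, level by level? The step ends with a reaction energy that comes to -17.3 kcal/mol between the separate, relaxed molecules of the two sides, in electronic energy at B3LYP-D3(BJ)/def2-SVP in the gas phase. The opening single point brings a reaction energy that comes to -16.3 kcal/mol between the separate, relaxed molecules of the two sides, in electronic energy at B3LYP-D3(BJ)/6-31G(d)//B3LYP-D3(BJ)/def2-SVP in the gas phase. Next stands a reaction energy that comes to -10.5 kcal/mol between the separate, relaxed molecules of the two sides, in electronic energy at B3LYP-D3(BJ)/def2-TZVP//B3LYP-D3(BJ)/def2-SVP in the gas phase. The remaining level gives a reaction energy that comes to -24.3 kcal/mol between the separate, relaxed molecules of the two sides, in electronic energy at ωB97X-D/def2-SVP//B3LYP-D3(BJ)/def2-SVP in the gas phase. Outside that comparison, ωB97M-V/def2-TZVP, which benchmarks usually find more accurate, gives this step a barrier of 23.5 kcal/mol and a reaction energy of -20.5 kcal/mol on the same geometries.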